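In the reaction as drawn, `Cl[C:1]1=[CH:7][CH:2]=[CH:9]C1.FC(F)[CH:8]=[O:4]>>FC(F)[C@H:8]1[C@H:9]2C[C@:1](Cl)([CH:7]=[CH:2]2)[O:4]1`, chlorine sits on C1, one end of the diene in the five-membered ring, and C9 at the other end carries hydrogen. The difluoromethyl group sits on C8, the carbonyl carbon that is double-bonded to O4.

As drawn, from left to right, this step is a hetero-Diels-Alder reaction of a diene with a heterodienophile.

Two bonds form, C9-C8 and C1-O4. C8-O4 drops to a single bond, C9-C2 and C7-C1 each drop to a single bond, and C2-C7 rises to a double bond.

The forecaster reasoned that the difluoromethyl group would make C8 a better acceptor toward C9. It reasoned that a carbonyl partner would be poorer than an alkene because its double bond would be strong and polar. The forecaster thought that chlorine would activate the cyclic diene only modestly. The forecaster concluded that the transition state should lie clearly above that of an activated alkene with the same diene. The forecaster reasoned that trading a carbon-carbon pi bond and a carbon-oxygen pi bond for two new sigma bonds would release energy. It expected less release than with an all-carbon partner because the carbonyl pi bond would be strong.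

For the energies that follow, the level is ωB97M-V/def2-TZVP//B3LYP-D3(BJ)/def2-SVP in the gas phase, the energies are given in electronic energy and a barrier is counted from the separated molecules, unless something else is named. The transition state computed for this step is the exo one; the endo one lies lower in energy. The calculation places the saddle point at a barrier of 14.1 kcal/mol in electronic energy above the separated molecules at ωB97M-V/def2-TZVP//B3LYP-D3(BJ)/def2-SVP in the gas phase. The blind forecast of 24.0 kcal/mol for the barrier in electronic energy above the separated molecules at ωB97M-V/def2-TZVP//B3LYP-D3(BJ)/def2-SVP in the gas phase came out 9.9 kcal/mol too high.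

Next in the series comes a barrier of 16.4 kcal/mol in electronic energy with zero-point energy above the separated molecules at ωB97M-V/def2-TZVP//B3LYP-D3(BJ)/def2-SVP in the gas phase. Enthalpy follows, with a barrier of 15.4 kcal/mol in enthalpy above the separated molecules at ωB97M-V/def2-TZVP//B3LYP-D3(BJ)/def2-SVP in the gas phase.

The free energy of activation is the difference in Gibbs free energy between the saddle point and the separated molecules, at a stated temperature and standard state. The first such figure is a barrier of 30.1 kcal/mol in free energy (harmonic, 1 atm) above the separated molecules at ωB97M-V/def2-TZVP//B3LYP-D3(BJ)/def2-SVP in the gas phase. For the low modes, the calculation has a barrier of 30.4 kcal/mol in free energy (low modes after Grimme, 1 atm) above the separated molecules at ωB97M-V/def2-TZVP//B3LYP-D3(BJ)/def2-SVP in the gas phase. The standard state comes last in this series, with a barrier of 28.2 kcal/mol in free energy (harmonic, 1 M) above the separated molecules at ωB97M-V/def2-TZVP//B3LYP-D3(BJ)/def2-SVP in the gas phase.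

The geometries can stay fixed while the level of theory varies. The barrier in electronic energy above the separated molecules in the gas phase, always with the saddle point and the minima on both sides as optimised at B3LYP-D3(BJ)/def2-SVP, comes to 8.9 kcal/mol at B3LYP-D3(BJ)/def2-SVP, 8.5 kcal/mol at B3LYP-D3(BJ)/6-31G(d), 10.5 kcal/mol at M06-2X/6-31G(d), 5.9 kcal/mol at PBE0-D3(BJ)/def2-SVP and 14.1 kcal/mol at ωB97M-V/def2-TZVP.

At B3LYP-D3(BJ)/def2-SVP, in electronic energy, the SMD (solvation model based on density) continuum model of acetonitrile in place of the gas phase moves the barrier, counted from the separated molecules, by 0.2 kcal/mol: the two values count as about the same. At B3LYP-D3(BJ)/def2-SVP, in electronic energy, the SMD (solvation model based on density) continuum model of toluene in place of the gas phase moves the barrier, counted from the separated molecules, by 0.6 kcal/mol: the two values count as about the same.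

The step leads on to the bicyclic product. The path ends on a reaction energy of -14.9 kcal/mol in electronic energy between the minima at the two ends of the path at ωB97M-V/def2-TZVP//B3LYP-D3(BJ)/def2-SVP in the gas phase. The step also shows a reaction energy of -18.9 kcal/mol in electronic energy between the separate, relaxed molecules of the two sides at ωB97M-V/def2-TZVP//B3LYP-D3(BJ)/def2-SVP in the gas phase. The blind forecast of -17.0 kcal/mol for the reaction energy in electronic energy between the separate, relaxed molecules of the two sides at ωB97M-V/def2-TZVP//B3LYP-D3(BJ)/def2-SVP in the gas phase came out 1.9 kcal/mol too high, which counts as a hit.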